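Look at `CN=[C:7]=[C:5]([NH2:1])[CH3:4]` and `C/N=[C:7](/[C-:5]=[NH2+:1])[CH3:4]` side by side. The forecaster pictured a methyl group hopping from one carbon to its neighbour. What do the drawings alone tell you? In the starting structure the methyl carbon C4 sits on C5, which also carries the amino nitrogen N1. In the final structure C4 sits on C7, the carbon that is doubly bonded to the nitrogen bearing the other methyl group. C5 is left with two neighbours, N1 and C7, and is drawn with a negative formal charge next to a positive one on N1. So C4-C7 forms, C4-C5 breaks, and the three reacting atoms C4, C5 and C7 make a ring of three at the transition state.

How did the reasoning go on from there? The forecaster reasoned that giving up the cumulated double bonds and leaving a carbon with two neighbours would cost a great deal of energy. It reasoned that the barrier should consist of that cost plus a further amount for the bridged methyl group. The forecaster pictured C4 bridging C5 and C7 on its way across. Because the product was expected to lie high in energy, the transition state was expected to look like the product and to be late. The forecaster concluded that the new bond to C7 would be the shorter of the two contacts and that the old bond to C5 would be the more stretched. The amino group was thought to give its help only once the shift was complete.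

Now to the computed path, geometry first. You start from C4-C5 measuring 1.51 Å at the reactant end of the path, an ordinary single bond as drawn. At the saddle point the optimised structure has C4-C7 measuring 1.92 Å at the transition state. On that contact, the forecast of 1.82 Å for C4-C7 was 0.10 Å too short, which counts as a hit. What about the bond that is being given up? The same structure shows C4-C5 measuring 1.94 Å. The forecast of 2.08 Å for C4-C5 was 0.14 Å too long, which counts as a hit.

How high is the climb? A convention is needed before any energy is named: the level is ωB97M-V/def2-TZVP//B3LYP-D3(BJ)/def2-SVP in the gas phase and the energies are given in electronic energy, unless something else is named; a barrier is counted from the minimum at the reactant end of the path. For the methyl shift the calculation finds a barrier of 55.2 kcal/mol in electronic energy above the minimum at the reactant end of the path at ωB97M-V/def2-TZVP//B3LYP-D3(BJ)/def2-SVP in the gas phase. As for this height, the blind forecast of 54.0 kcal/mol for the barrier in electronic energy above the minimum at the reactant end of the path at ωB97M-V/def2-TZVP//B3LYP-D3(BJ)/def2-SVP in the gas phase was 1.2 kcal/mol too low, which counts as a hit.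

Where on the way does the saddle point lie? To answer that you need bond orders, and here charges are IAO charges and bond orders are Wiberg bond orders in the IAO basis, at B3LYP-D3(BJ)/def2-SVP. For the two bonds to the migrating carbon, C4-C7 stands at 43% of its change in bond order at the transition state, and C4-C5 stands at 56% of its change in bond order. On average the two forming and breaking bonds stand at 50% of their change in bond order. Turning to the position of the saddle point: the blind forecast that the transition state would be late does not hold: this is a central transition state.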